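A: The forecaster's first thought on seeing `CC[NH:4][N:6]([OH:8])[CH:3]=[CH2:9]` and `CC[NH:4][CH:3]([CH3:9])[N:6]=[O:8]` was that many bonds would have to move in a single event. The hydroxyl hydrogen H8 leaves O8 and ends on the terminal vinyl carbon C9. The amino nitrogen N4 leaves N6 and ends on C3.

B: What did it make of the cost?

A: The forecaster reasoned that N6-N4 would have to stretch before N4 could reach C3. It thought the hydrogen would have to bend over toward C9 as well, and it expected both motions to cost energy before the new bonds paid anything back. The forecaster judged the ethyl-bearing nitrogen to be a good nucleophile toward the vinyl carbon, which it thought would help somewhat. It also assumed a large driving force. The barrier it expected was therefore high but not extreme.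

B: And the geometry at the top?

A: The forecaster pictured the hydrogen about midway between O8 and C9, with the bond to oxygen expected to be clearly stretched. It thought the shift of N4 would trail the hydrogen, so that N4-C3 should still be long. With the hydrogen midway and the heavy atoms partly moved, the forecaster concluded that the saddle point would be central.

B: Then let us take the optimised structures. The reacting atoms form a ring of six atoms at the saddle point. Where is the hydrogen?

A: At the start the molecule has an O8-H8 distance of 0.97 Å at the reactant end of the path. At the top the calculation finds an O8-H8 distance of 1.04 Å at the transition state. On that bond, the forecast of 1.30 Å for O8-H8 is 0.26 Å longer than the calculated value.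

B: How close has H8 come to the carbon?

A: The saddle point shows a C9-H8 distance of 1.81 Å, against a C9-H8 distance of 1.10 Å at the product end of the path.

B: Now the nitrogen that migrates.

A: The optimised saddle point has an N4-C3 distance of 1.59 Å at the transition state, and the finished bond is an N4-C3 distance of 1.44 Å at the product end of the path. The blind forecast of 2.05 Å for N4-C3 at the transition state is 0.46 Å longer than the calculated value.

B: And the bond it leaves?

A: N6-N4 begins with an N6-N4 distance of 1.38 Å at the reactant end of the path and stands at the top with an N6-N4 distance of 1.58 Å at the transition state.

B: Lengths are one measure. What do the bond orders say?

A: A convention is needed here: bond orders are Wiberg bond orders in the IAO basis and charges are IAO charges, at B3LYP-D3(BJ)/def2-SVP. By that measure N4-C3 has made 66% of its change in bond order at the transition state, while O8-H8 has made 21% of its change in bond order. For the other pair, C9-H8 has made 19% of its change in bond order and N6-N4 has made 26% of its change in bond order. The guess that the shift of N4 would trail the hydrogen therefore does not hold.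

B: Is there an average over the four?

A: Yes: the four forming and breaking bonds have made 33% of their change in bond order on average. Regarding the place of the saddle point on the path, the blind forecast that the transition state would be central does not hold: the transition state is early.

B: What about the sequence along the whole path?

A: Along the path N4-C3 changes before C9-H8, and along the path N4-C3 changes before N6-N4. So the guess that N6-N4 would move ahead of N4-C3 does not hold. The two bonds to hydrogen go as a pair: along the path O8-H8 and C9-H8 change together. Along the path the bonds change in one stage.

B: Which motion carries the molecule over the top?

A: The saddle point has a single imaginary frequency of 503i cm-1. Within it, of the stretching of the four forming and breaking bonds in the imaginary mode, C9-H8 makes up 61%.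

B: Does charge collect anywhere?

A: The terminal carbon is the place to look. The reactant has C9 with a charge of -0.36 e at the reactant end of the path, and the saddle point has C9 with a charge of -0.63 e at the transition state.

B: That leaves the energies. On what footing are they given?

A: In these terms: unless something else is named, an energy here is an electronic energy at ωB97M-V/def2-TZVP on geometries from B3LYP-D3(BJ)/def2-SVP in the gas phase, and a barrier is counted from the minimum at the reactant end of the path. The step ends with a -12.2 kcal/mol reaction energy in electronic energy between the minima at the two ends of the path at ωB97M-V/def2-TZVP//B3LYP-D3(BJ)/def2-SVP in the gas phase.

B: How high is the climb, and does the functional matter?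

A: On the geometry level itself the result is a barrier of 57.2 kcal/mol in electronic energy above the minimum at the reactant end of the path at B3LYP-D3(BJ)/def2-SVP in the gas phase. A second functional yields a barrier of 54.9 kcal/mol in electronic energy above the minimum at the reactant end of the path at M06-2X/def2-TZVP//B3LYP-D3(BJ)/def2-SVP in the gas phase. The third comes to a barrier of 54.7 kcal/mol in electronic energy above the minimum at the reactant end of the path at ωB97M-V/def2-TZVP//B3LYP-D3(BJ)/def2-SVP in the gas phase. For the height, the blind forecast of 40.0 kcal/mol for the barrier in electronic energy above the minimum at the reactant end of the path at ωB97M-V/def2-TZVP//B3LYP-D3(BJ)/def2-SVP in the gas phase lies 14.7 kcal/mol under the calculated value.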